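In `O=[C:4]=[CH2:1].CS[C:3]#[CH:8]>>CS[C:3]1=[CH:8][CH2:1][C:4]1=O` two bonds have to be made, C1-C8 and C4-C3, and no bond has to break outright. C1-C4, drawn double in the ketene, drops to a single bond. C3-C8, drawn triple in the alkyne, stands as a double bond in the product. C4 keeps its oxygen, and C3 keeps the sulfur with its methyl group. The product holds a four-membered ring. The step drawn here, read from left to right, is a [2+2] cycloaddition of a ketene with an alkyne to a cyclobutenone.

A careful reader asks what this drawing leaves open. How high is the saddle point above the complex of the two partners? How much energy separates the two ends of the path? And what number does each other level give on the same structures?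

The saddle point and the minima on both sides were optimised at B3LYP-D3(BJ)/def2-SVP in gas phase, and every other level named in this text is a single point on those structures. One thing has to be fixed before any number: unless something else is named, an energy here is an electronic energy at B3LYP-D3(BJ)/def2-SVP in the gas phase and a barrier is counted from the complex of the two partners.

What barrier stands at the geometry's own level? The calculation finds a 26.8 kcal/mol barrier at B3LYP-D3(BJ)/def2-SVP in the gas phase, in electronic energy, above the complex of the two partners. And between the two ends? Here the path has a reaction energy of -40.0 kcal/mol at B3LYP-D3(BJ)/def2-SVP in the gas phase, in electronic energy, between the minima at the two ends of the path.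

One level is one answer, and a sceptic wants to see another. What is the barrier at the next level, on these same geometries? The answer on those geometries is a 28.9 kcal/mol barrier at B3LYP-D3(BJ)/def2-TZVP//B3LYP-D3(BJ)/def2-SVP in the gas phase, in electronic energy, above the complex of the two partners. For the two minima it returns a reaction energy of -33.1 kcal/mol at B3LYP-D3(BJ)/def2-TZVP//B3LYP-D3(BJ)/def2-SVP in the gas phase, in electronic energy, between the minima at the two ends of the path. How far does that barrier lie from the geometry's own value? With B3LYP-D3(BJ)/def2-SVP as the reference, B3LYP-D3(BJ)/def2-TZVP//B3LYP-D3(BJ)/def2-SVP gives a barrier, counted from the complex of the two partners, that is 2.1 kcal/mol higher, in electronic energy in the gas phase.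

What stands for the saddle point at the third level, with another functional and another basis set, again on the same geometries? On those geometries the calculation yields a 32.2 kcal/mol barrier at M06-2X/6-311+G(d,p)//B3LYP-D3(BJ)/def2-SVP in the gas phase, in electronic energy, above the complex of the two partners. The two minima are separated by a reaction energy of -35.6 kcal/mol at M06-2X/6-311+G(d,p)//B3LYP-D3(BJ)/def2-SVP in the gas phase, in electronic energy, between the minima at the two ends of the path. And the shift against the geometry's own level? With B3LYP-D3(BJ)/def2-SVP as the reference, M06-2X/6-311+G(d,p)//B3LYP-D3(BJ)/def2-SVP gives a barrier, counted from the complex of the two partners, that is 5.4 kcal/mol higher, in electronic energy in the gas phase.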